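Before I trust any barrier, I look at what hangs on the reacting atoms in `C=C[C:1]#[N+:9][O-:4].C[C:5](C(F)F)=[O:6]>>C=C[C:1]1=[N:9][O:4][C@@:5](C)(C(F)F)[O:6]1`. C1 carries a vinyl group and is triple-bonded to N9, which holds the positive charge and bears O4 with the negative one. C5 is a ketone carbon with a methyl group and a difluoromethyl group on it, and O6 is its oxygen. C1-O6 forms and O4-C5 forms, and the ring that closes has five members: C1, N9, O4, C5 and O6. O6-C5 drops to a single bond, and C1-N9 drops to a double bond.

As drawn, from left to right, this step is a 1,3-dipolar cycloaddition of a nitrile oxide to a carbonyl group.

One saddle point connects these structures, so what do I write down as its barrier? Which kind of energy goes into that number, and where does the count start?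

I need a baseline before I compare anything. To fix terms, what follows is electronic energy at ωB97M-V/def2-TZVP on geometries from B3LYP-D3(BJ)/def2-SVP in the gas phase, with each barrier counted from the separated molecules, wherever nothing else is named. The calculation gives an 8.8 kcal/mol barrier at ωB97M-V/def2-TZVP//B3LYP-D3(BJ)/def2-SVP in the gas phase, in electronic energy, above the separated molecules.

Now I work through the corrections one at a time. Zero-point energy is the vibrational energy that a molecule keeps even in its lowest state. With that term included, the saddle point stands at a 9.7 kcal/mol barrier at ωB97M-V/def2-TZVP//B3LYP-D3(BJ)/def2-SVP in the gas phase, in electronic energy with zero-point energy, above the separated molecules. Enthalpy comes next, with a 9.0 kcal/mol barrier at ωB97M-V/def2-TZVP//B3LYP-D3(BJ)/def2-SVP in the gas phase, in enthalpy, above the separated molecules.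

Free energy is the quantity I usually reach for when planning a reaction. Here the step has a 22.8 kcal/mol barrier at ωB97M-V/def2-TZVP//B3LYP-D3(BJ)/def2-SVP in the gas phase, in free energy (harmonic, 1 atm), above the separated molecules. The Grimme treatment of the low modes gives a 23.1 kcal/mol barrier at ωB97M-V/def2-TZVP//B3LYP-D3(BJ)/def2-SVP in the gas phase, in free energy (low modes after Grimme, 1 atm), above the separated molecules. A change of standard state brings a 20.9 kcal/mol barrier at ωB97M-V/def2-TZVP//B3LYP-D3(BJ)/def2-SVP in the gas phase, in free energy (harmonic, 1 M), above the separated molecules. With both choices made, the figure is a 21.2 kcal/mol barrier at ωB97M-V/def2-TZVP//B3LYP-D3(BJ)/def2-SVP in the gas phase, in free energy (low modes after Grimme, 1 M), above the separated molecules.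

Every one of those values starts from the separated molecules. The two partners also form a complex, and a count can begin there instead. How far apart do those two zeros lie? Counted from the complex of the two partners the barrier in electronic energy at B3LYP-D3(BJ)/def2-SVP in the gas phase is 8.7 kcal/mol higher than counted from the separated molecules. One caution: in a basis of this size each partner borrows the other's basis functions once the two are close, which lowers the complex and the transition state by a few kcal/mol against the separated molecules (basis-set superposition).

Two further figures belong here. The calculation returns a 15.7 kcal/mol barrier at ωB97M-V/def2-TZVP//B3LYP-D3(BJ)/def2-SVP in the gas phase, in electronic energy, above the complex of the two partners. The free-energy counterpart is an 18.5 kcal/mol barrier at ωB97M-V/def2-TZVP//B3LYP-D3(BJ)/def2-SVP in the gas phase, in free energy (harmonic, 1 atm), above the complex of the two partners.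

That leaves the far end of the path, where the five-membered ring stands as `C=CC1=NO[C@@](C)(C(F)F)O1`.

The ring closure has a reaction energy of -36.2 kcal/mol at ωB97M-V/def2-TZVP//B3LYP-D3(BJ)/def2-SVP in the gas phase, in electronic energy, between the minima at the two ends of the path.

The same closure shows a reaction energy of -27.4 kcal/mol at B3LYP-D3(BJ)/def2-SVP in the gas phase, in electronic energy, between the minima at the two ends of the path.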